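The diene `CC(=O)O[C:4]([CH:1]=[CH2:2])=[CH2:9]` carries an ester group, bound through its oxygen, on the internal carbon C4. C4 is joined to the methylene end C9 by a double bond and to C1 by a single bond, and C1 is joined to the methylene end C2 by the second double bond. The alkene `N#C[C:5](C#N)=[CH2:3]` has both cyano groups on C5, while C3 is a bare methylene end.

Two new bonds must join the diene ends C2 and C9 to C3 and C5, and the atoms can pair in two ways. On the meta path C2-C3 and C9-C5 form, giving `CC(=O)O[C:4]1=[CH:1][CH2:2][CH2:3][C:5](C#N)(C#N)[CH2:9]1`. On the para path C2-C5 and C9-C3 form, giving `CC(=O)O[C:4]1=[CH:1][CH2:2][C:5](C#N)(C#N)[CH2:3][CH2:9]1`. Each product holds a six-membered ring with the ester group on C4. On either path C1-C4 rises to a double bond, while C4-C9, C2-C1 and C3-C5 each drop to a single bond.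

The forecaster reasoned that the ester oxygen on C4 would push electron density through C4-C9 and make C9 the most nucleophilic end. The two cyano groups on C5 should pull density away from C3, and that should leave C3 as the electrophilic end. The forecaster reasoned that C9-C3 would be the favourable bond to form early, and that C5 would then close onto C2. Positive character should then sit at C4 beside the oxygen, and negative character should sit at C5 between the cyano groups. The forecaster argued that the meta path would put cationic character on C1 and would pair C9 with the dicyano carbon C5. That mismatch was expected to cost energy. The forecaster expected that the para path would have the lower barrier.

Unless something else is named, an energy here is an electronic energy at ωB97M-V/def2-TZVP on geometries from B3LYP-D3(BJ)/def2-SVP in the gas phase and a barrier is counted from the separated molecules. The blind forecast that the para path would have the lower barrier does not hold: the barrier in electronic energy above the separated molecules at ωB97M-V/def2-TZVP//B3LYP-D3(BJ)/def2-SVP in the gas phase on the meta path, 12.0 kcal/mol, and that on the para path, 11.4 kcal/mol, are about the same. The barrier in electronic energy above the separated molecules at ωB97M-V/def2-TZVP//B3LYP-D3(BJ)/def2-SVP in the gas phase of the para path and that of the meta path lie 0.6 kcal/mol apart, which counts as about the same. The para path and the meta path lie too close to name a winner.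

Next come the products. The reaction energy in electronic energy between the separate, relaxed molecules of the two sides at ωB97M-V/def2-TZVP//B3LYP-D3(BJ)/def2-SVP in the gas phase on the meta path, -49.5 kcal/mol, and that on the para path, -49.9 kcal/mol, are about the same.

The saddle points themselves can be read through their forming bonds, and on both paths the reacting atoms form a ring of six atoms at the transition state. The bond orders are of Wiberg's kind, in the IAO basis, at B3LYP-D3(BJ)/def2-SVP. Along the meta path, C2-C3 has covered 50% of the way to its product bond order at the meta transition state, and C9-C5 has covered 19% of the way to its product bond order. At the meta transition state, C2-C3 is further along than C9-C5.

The para path pairs the same diene ends with C5 and C3 the other way round. There, C2-C5 has covered 15% of the way to its product bond order at the para transition state, and C9-C3 has covered 51% of the way to its product bond order. At the para transition state, C9-C3 is further along than C2-C5.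

Overall progress at the two saddle points comes next. The mean share of their change in bond order that the two forming bonds have made at the meta transition state, 35%, and that at the para transition state, 33%, are about the same, and the transition state is early in both paths. For the balance between the two new bonds, the synchronicity at the para transition state, 0.45, is smaller than that at the meta transition state, 0.54.

The same structures also carry a second pair of barriers. The meta path has a 5.4 kcal/mol barrier in electronic energy above the separated molecules at B3LYP-D3(BJ)/def2-SVP in the gas phase on the meta path. The para path has a 4.4 kcal/mol barrier in electronic energy above the separated molecules at B3LYP-D3(BJ)/def2-SVP in the gas phase on the para path.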